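`c1cccc(C#C[C@@H](C[N:6](Cc2ccccc2)CCC[CH2:9][Br:8])O)c1`

In the reactant, N6 bears three carbon groups: a benzyl group, a methylene group joined to the carbon that carries the hydroxyl group and an alkyne ending in a phenyl ring, and a chain of four carbons. The last carbon of that chain, C9, is a methylene end, bonded only to the chain and to Br8. The drawn reaction is `c1cccc(C#C[C@@H](C[N:6](Cc2ccccc2)CCC[CH2:9][Br:8])O)c1>>c1c(C[N+:6]2(C[C@H](C#Cc3ccccc3)O)CCC[CH2:9]2)cccc1.[Br-:8]`. The step is a displacement of bromide by an amine of the same chain, which closes a ring. Two bonds change: N6-C9 forms and C9-Br8 breaks. The product is a cation with a five-membered ring, and bromide is the anion beside it.

The forecaster reasoned that a neutral molecule must separate charge here, and it judged this the main cost. Bromide should be a good leaving group, and the four-carbon tether should place N6 close to C9. The hydroxyl group might also stabilise the developing charge on the bromine. The forecaster reasoned that this cost and these aids would together fix the barrier. The forecaster thought that charge separation would make the transition state late. It expected C9-Br8 to be clearly stretched there and N6-C9 to be substantially formed.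

Geometry comes next. The computation finds a C9-Br8 distance of 1.96 Å in the path's first minimum. The optimised structures then show N6-C9 at 2.02 Å and C9-Br8 at 2.53 Å at the transition state. For the forming bond, the structures also show N6-C9 measuring 1.52 Å at the end of the path. Turning to the nitrogen-carbon contact, the blind forecast of 2.05 Å for N6-C9 at the transition state ended up 0.03 Å too long. The guess of 2.60 Å for C9-Br8 ended up 0.07 Å too long. GFN2-xTB gave the bond orders, of Wiberg's kind. The calculation assigns a bond order of 0.35 for N6-C9 in the transition state and a bond order of 0.53 for C9-Br8.

How large is the barrier, and what is the energy of the whole step? Barriers start from the path's first minimum, as gas-phase electronic energy, where nothing else is named. The structures and energies are those of the neural network potential OrbMol v2. The computation shows a 28.0 kcal/mol barrier. The blind guess of 21.0 kcal/mol for the barrier turned out 7.0 kcal/mol too low. For the step as a whole, the computed figure is a 9.7 kcal/mol reaction energy from one end of the path to the other, the products lying together as an ion pair. The barrier rests on one starting conformer. The potential was fitted to ωB97M-V in def2-TZVPD. The uphill reaction energy belongs to the gas phase. A polar solvent stabilises the ammonium and bromide ions, and there such a ring closure runs downhill.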